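Two bonds have to be made in `CC[N-:6]/[N+:4](C)=[N:1]/C.FC[C:5]#[CH:2]>>CC[N:6]1[N:4](C)[N:1](C)[CH:2]=[C:5]1CF`: N1-C2 and N6-C5. The step drawn here, read from left to right, is a 1,3-dipolar cycloaddition of an azimine to an alkyne. Partner A is `CC[N-:6]/[N+:4](C)=[N:1]/C`, which bears N1, N4 and N6, and partner B is `[CH:2]#[C:5]CF`, which bears C2 and C5.

Before any calculation, the drawing gives several things. N1 and N4 each carry a methyl group, N6 carries an ethyl group, C5 carries the fluoromethyl group, and C2 keeps its hydrogen. N1-N4 is drawn double on the left and drops to a single bond on the right. C2-C5 is drawn triple on the left and double on the right. The product holds a ring of five atoms, closed through the central nitrogen N4 of partner A and the two alkyne carbons.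

The drawing leaves the important matters open. How long are the two new bonds at the saddle point? How far has each come? The optimised structure has lengths of 2.05 Å for N1-C2 and 2.31 Å for N6-C5 at the transition state. How long are they once the ring is finished? The product end has N1-C2 at 1.42 Å at the product end of the path and N6-C5 at 1.42 Å.

Lengths are one measure of progress, and bond orders are another; charges are IAO charges and bond orders are Wiberg bond orders in the IAO basis, at B3LYP-D3(BJ)/def2-SVP. The saddle point has N1-C2 with a bond order of 0.37 at the transition state and N6-C5 with a bond order of 0.26. On average the two forming bonds stand at 30% of their change in bond order, and the saddle point is early. What has happened meanwhile to the bonds that partner A and partner B brought with them? The same structure has N1-N4 with a bond order of 1.29 at the transition state, N6-N4 with a bond order of 1.34 and C2-C5 with a bond order of 2.47. Does anything stand between the separated partners and the ring? The path runs in one stage.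

Which pair of frontier orbitals lies closer in energy? The gap from the HOMO of partner A to the LUMO of partner B at B3LYP-D3(BJ)/def2-SVP, 5.5 eV, is smaller than the gap from the HOMO of partner B to the LUMO of partner A at B3LYP-D3(BJ)/def2-SVP, 7.1 eV.

That leaves the energies, and a sceptic wants their footing stated. What follows is electronic energy at ωB97M-V/def2-TZVP on geometries from B3LYP-D3(BJ)/def2-SVP in the gas phase wherever nothing else is named, with each barrier counted from the separated molecules. How high is the climb? The calculation gives a barrier in electronic energy above the separated molecules at ωB97M-V/def2-TZVP//B3LYP-D3(BJ)/def2-SVP in the gas phase that comes to 23.8 kcal/mol.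

What does it cost to bend each partner into its saddle-point shape? The electronic distortion energy of partner A at B3LYP-D3(BJ)/def2-SVP in the gas phase, 22.4 kcal/mol, is larger than that of partner B, 9.4 kcal/mol. And what comes back once the bent partners meet? The 22.4 kcal/mol of electronic energy to distort partner A, the 9.4 kcal/mol of electronic energy to distort partner B and the electronic interaction energy of -12.7 kcal/mol between them add up to the barrier of 19.1 kcal/mol in electronic energy above the separated molecules at B3LYP-D3(BJ)/def2-SVP in the gas phase.

Where, finally, does the step end? Its end point carries a reaction energy in electronic energy between the separate, relaxed molecules of the two sides at ωB97M-V/def2-TZVP//B3LYP-D3(BJ)/def2-SVP in the gas phase that comes to -57.3 kcal/mol.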